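`c1ccc([NH2+:4][BH3-:5])cc1.C[C:6](C(F)(F)F)=[O:8]>>c1ccc([NH:4][BH2:5])cc1.C[C@H:6](C(F)(F)F)[OH:8]`

`Fc1ccccc1[NH2+:4][BH3-:5].C[C:6](C(F)(F)F)=[O:8]>>Fc1ccccc1[NH:4][BH2:5].C[C@H:6](C(F)(F)F)[OH:8]`

One class holds both reactions shown: taken from left to right as drawn, either one is a transfer of two hydrogens from an amine borane to a carbonyl group.

Same in both: the carbonyl partner on the left-hand side, `C[C:6](=[O:8])C(F)(F)F`, a ketone whose carbonyl carbon C6 carries a methyl and a trifluoromethyl group, and the alcohol on the right-hand side, `C[C@@H](O)C(F)(F)F`. The left-hand side of the phenyl member also holds the amine borane `[BH3-:5][NH2+:4]c1ccccc1`, and that of the 2-fluorophenyl member holds `[BH3-:5][NH2+:4]c1ccccc1F`. In each amine borane, N4 carries H4 and is bonded to B5, B5 carries H5, and the drawing puts a formal plus charge on N4 and a formal minus charge on B5. The right-hand partners are `BNc1ccccc1` for the phenyl member and `BNc1ccccc1F` for the 2-fluorophenyl member, both drawn with no formal charges.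

Between the two sides, H4-O8 forms and H5-C6 forms, while H4-N4 breaks and B5-H5 breaks. C6-O8 drops to a single bond. On the right, O8 is the hydroxyl oxygen and C6 is a carbon bearing the former H5.

The changed group is the ring on N4: a phenyl ring in the phenyl member, a 2-fluorophenyl ring in the 2-fluorophenyl member. On each side of both reactions that ring is bonded directly to N4, an atom whose bonds change. The fluorine itself sits further off, on the ring carbon next to the one bonded to N4.

Structures are not part of the comparison: reactants and products are those optimised at B3LYP-D3(BJ)/def2-SVP for both levels; for both members the reaction energy is taken between the separate, relaxed molecules of the two sides, right-hand side less left-hand side; the four reaction energies are electronic energies, computed for the gas phase; reaction energies are ranked with their signs, the more negative being the lower, and not ranked at 1.0 kcal/mol or less apart.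

The phenyl member has a reaction energy of -34.3 kcal/mol at M06-2X/def2-TZVP, the 2-fluorophenyl member one of -35.4 kcal/mol; the difference comes to 1.1 kcal/mol, and the lower value belongs to the 2-fluorophenyl member.

The phenyl member's reaction energy at ωB97M-V/def2-TZVP amounts to -31.1 kcal/mol, the 2-fluorophenyl member's to -32.1 kcal/mol; with a difference of 1.0 kcal/mol no lower member is named.

The difference, the 2-fluorophenyl member's reaction energy less the phenyl member's, is itself a reaction energy: that of a formal exchange, the 2-fluorophenyl member's reaction run forwards and the phenyl member's run backwards.

The shifts from M06-2X/def2-TZVP to ωB97M-V/def2-TZVP are +3.2 kcal/mol (the phenyl member) and +3.3 kcal/mol (the 2-fluorophenyl member); the difference between the two changes by 0.1 kcal/mol, from -1.1 kcal/mol to -1.0 kcal/mol.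

For 271 pairs from 249 reactions of the class, 0.1 kcal/mol is the median size of a difference's change, 2.3 kcal/mol that of a reaction energy's shift; in eight pairs out of ten the change is 0.3 kcal/mol or less; a lower member can be named at M06-2X/def2-TZVP in 196 pairs: at ωB97M-V/def2-TZVP the same member is lower in 191, the other in none, and the call is too close in 5; this pair was itself counted.

Given a further pair from this class, the difference at ωB97M-V/def2-TZVP can be put equal to the one at M06-2X/def2-TZVP, a rule that is off by 0.3 kcal/mol or less eight times out of ten; of the 196 ranked pairs the ranking survives in 191; the 0.1 kcal/mol of a difference compares with 2.3 kcal/mol for a reaction energy on its own: at least double; whether either level is right in itself, these counts do not say.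

This pair: a change of 0.1 kcal/mol in the difference, within the 0.3 kcal/mol that covers eight pairs in ten; the 2-fluorophenyl member lies lower at M06-2X/def2-TZVP, while at ωB97M-V/def2-TZVP no lower member can be named.

How often such an estimate holds was counted on some computed cases of the class; for further cases it may hold less often.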